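`CC/[CH:4]=[N+:8](/C)[O-:6].FC(F)C[C:5]#[CH:1]>>CC[C@H:4]1[N:8](C)[O:6][C:5](CC(F)F)=[CH:1]1`

`C=C/[CH:4]=[N+:8](/C)[O-:6].FC(F)C[C:5]#[CH:1]>>C=C[C@@H:4]1[N:8](C)[O:6][C:5](CC(F)F)=[CH:1]1`

Read from left to right, both reactions drawn here are of one class: each is a 1,3-dipolar cycloaddition of a nitrone to an alkyne.

The single change between the two structures stands on C4 of the nitrone: the ethyl member carries an ethyl group there, and the vinyl member carries a vinyl group. This group sits directly on a reacting atom, one that gains a bond. The rest of the nitrone is alike in both members: C4 is doubly bonded to N8, N8 bears a methyl group and a formal positive charge, and O6, singly bonded to N8, bears a formal negative charge. The partner is also one and the same terminal alkyne: C1 carries a hydrogen, and C5, triply bonded to C1, carries a difluoroethyl group. In both members two bonds form, C4-C1 and O6-C5, and no pair of bonded atoms comes apart. C4-N8 drops to a single bond, and C1-C5 drops to a double bond. Each product is a neutral ring of five atoms, running C4, N8, O6, C5, C1. In it, N8 retains its methyl group, C5 retains the difluoroethyl group, and C4 is a stereocentre bearing a hydrogen and the ethyl or vinyl group.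

At 1.0 kcal/mol or less a gap counts as too close to call; either member's barrier starts from the separated molecules; both media are asked on one set of geometries, optimised in the gas phase; the numbers compared are electronic energies at B3LYP-D3(BJ)/def2-SVP. In the gas phase one finds a barrier of 5.8 kcal/mol for the ethyl member and of 7.3 kcal/mol for the vinyl member; the gap is 1.5 kcal/mol, and the lower barrier is the ethyl member's. In a conductor-like polarizable continuum model of acetonitrile the calculation gives 10.6 kcal/mol for the ethyl member and 12.4 kcal/mol for the vinyl member; the ethyl member's is the lower by 1.8 kcal/mol. Set against the gas phase, the conductor-like model of acetonitrile moves the ethyl member's barrier by +4.8 kcal/mol and the vinyl member's by +5.1 kcal/mol; the gap between the two, counted as the vinyl member's barrier less the ethyl member's, changes from +1.5 kcal/mol to +1.8 kcal/mol, by 0.3 kcal/mol. Across 266 counted pairs of 274 reactions in this class, a gap moves by 0.4 kcal/mol in the median where a barrier moves by 4.0 kcal/mol (sizes alone), and by 0.8 kcal/mol or less in eight pairs of ten; among the 183 pairs with a called gap in the gas phase the order is the same in the conductor-like model of acetonitrile for 162, the other way round for 1 and too close to call for 20; this pair is one of those counted. When a further pair of the class is taken up, carry the gap over from the gas phase to the conductor-like model of acetonitrile unchanged and allow 0.8 kcal/mol, which covers eight cases of ten; a single barrier is another matter: its median move, 4.0 kcal/mol, is at least twice the gap's, 0.4 kcal/mol; how true the continuum model is lies outside these numbers. For this pair the gap's move is 0.3 kcal/mol: within the 0.8 kcal/mol of eight in ten; the ethyl member has the lower barrier in the gas phase and in the conductor-like model of acetonitrile alike: the order holds.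

How often such an estimate holds was counted on some computed cases of the class; for further cases it may hold less often.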